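A: From `CO[C@H:7]1[CH:8]=[C:6](Cl)[C:4]1=O>>CO/[CH:7]=[CH:8]\[C:6](Cl)=[C:4]=O` the forecaster reasoned that the methoxy group on C7 would shape the barrier.

B: What does the drawing itself say?

A: As drawn, from left to right, this step is an electrocyclic ring opening of a cyclobutenone to a vinylketene. The ring has four atoms. C4-C7 breaks, C4-C6 and C8-C7 each rise to a double bond, and C6-C8 drops to a single bond.

B: And the chlorine on C6? Would it count for anything?

A: The forecaster reasoned that the bonding pattern at C6 would change too slightly for the chlorine to have much effect.

B: Then what singles out the methoxy group?

A: C7 carries it. The drawn product puts that group on the same side of the double bond between C7 and C8 as C6. The forecaster inferred that the group would have to turn inward, toward the breaking bond and the ketene end.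

B: What would that cost?

A: The forecaster assumed that a strong oxygen donor would prefer to turn outward. It reasoned that the filled lone pair would repel the developing occupied pi orbital on the inward turn. This path should therefore carry a penalty on top of the barrier of the unsubstituted ring.

B: And the look of the transition state?

A: The forecaster pictured C4-C7 as substantially broken, with some bonding left. It expected the energy released in the step to pull the saddle point toward the reactant side, and it expected the inward turn to push it toward the product side. The forecaster concluded that the saddle point would lie near the middle of the path.

B: On to the calculation. What are the energies?

A: Unless something else is named, an energy here is an electronic energy at ωB97X-D/def2-TZVP on geometries from B3LYP-D3(BJ)/def2-SVP in the gas phase, and a barrier is counted from the minimum at the reactant end of the path. For the whole step the calculation gives a reaction energy of 4.1 kcal/mol in electronic energy between the minima at the two ends of the path at ωB97X-D/def2-TZVP//B3LYP-D3(BJ)/def2-SVP in the gas phase.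

B: And the climb to the saddle point?

A: The climb comes out as a 37.8 kcal/mol barrier in electronic energy above the minimum at the reactant end of the path at ωB97X-D/def2-TZVP//B3LYP-D3(BJ)/def2-SVP in the gas phase. The blind forecast of 36.0 kcal/mol for the barrier in electronic energy above the minimum at the reactant end of the path at ωB97X-D/def2-TZVP//B3LYP-D3(BJ)/def2-SVP in the gas phase came out 1.8 kcal/mol too low, which counts as a hit.

B: How long is the breaking bond?

A: The optimised structures have C4-C7 at 1.58 Å at the reactant end of the path and C4-C7 at 2.17 Å at the transition state. The forecast of 2.15 Å for C4-C7 came out 0.02 Å too short, which counts as a hit.

B: Where does the charge sit?

A: The bond orders are of Wiberg's kind, in the IAO basis and the charges are IAO charges, at B3LYP-D3(BJ)/def2-SVP. The calculation assigns a charge of 0.34 e on C4 at the reactant end of the path and a charge of 0.34 e on C4 at the transition state. Its partner in the breaking bond shows a charge of 0.05 e on C7 at the reactant end of the path and a charge of 0.02 e on C7 at the transition state.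

B: How far have the four changing bonds come at the saddle point?

A: The saddle point shows a C4-C7 bond order of 0.37 and a C4-C6 bond order of 1.31. Beside them stand a C8-C7 bond order of 1.26 and a C6-C8 bond order of 1.40. C4-C7 stands at 59% of its change in bond order. Along the path the bonds change in one stage. The blind forecast that the transition state would be central holds: the saddle point is central.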